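`[CH2:2]=[N+:6]=[N-:7].C/[CH:8]=[CH:5]/C>>C[C@H:8]1[CH2:2][N:6]=[N:7][C@@H:5]1C`

`[CH2:2]=[N+:6]=[N-:7].CS/[CH:5]=[CH:8]/C>>CS[C@@H:5]1[N:7]=[N:6][CH2:2][C@H:8]1C`

Each of the two reactions drawn here, read from left to right, is a 1,3-dipolar cycloaddition of a diazo compound to an alkene.

The single change between the two structures is the group on C5: a methyl group in the methyl member, and a methylthio group, bonded through sulfur, in the methylthio member. C5 is a reacting atom: the group sits directly on an atom that gains a bond. The diazo compound in both reactions is diazomethane, with carbon C2, central nitrogen N6 and terminal nitrogen N7. The alkene is trans in both reactions; its double bond joins C5 to C8, and C8 carries a methyl group in each. C2-C8 forms. N7-C5 forms. C8-C5 drops to a single bond. C2-N6 drops to a single bond. No bond breaks as drawn. Each product is a pyrazoline: a five-membered ring of C2, N6, N7, C5 and C8 with a double bond between N6 and N7, bearing the varied group on C5 and a methyl group on C8.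

For either member a barrier is the height above the separated molecules; the geometries come from B3LYP-D3(BJ)/def2-SVP for both levels; no lower barrier is named where the two lie within 1.0 kcal/mol; electronic energy and the gas phase apply to every barrier here. The methyl member's barrier stands at 20.2 kcal/mol and the methylthio member's at 18.5 kcal/mol at M06-2X/def2-TZVP; the methylthio member's is the lower by 1.7 kcal/mol. For the methyl member the barrier at ωB97M-V/def2-TZVP is 19.0 kcal/mol, for the methylthio member it is 17.3 kcal/mol: the two lie 1.7 kcal/mol apart, and the methylthio member has the lower barrier. Between M06-2X/def2-TZVP and ωB97M-V/def2-TZVP the two barriers move by -1.2 kcal/mol (the methyl member) and -1.2 kcal/mol (the methylthio member); the gap, the methylthio member's barrier less the methyl member's, stays at -1.7 kcal/mol: unchanged to the tenth. Taking the counted pairs of the class together, 131 pairs of 148 reactions, a barrier's move has a median size of 1.2 kcal/mol, a gap's move one of 0.3 kcal/mol, and eight of ten gaps move by no more than 0.6 kcal/mol; the order that is called at M06-2X/def2-TZVP, in 109 pairs, stands at ωB97M-V/def2-TZVP in 108, is turned round in none and is too close to call in 1; the count takes in this pair too. For a further pair of this class, carry the gap over from M06-2X/def2-TZVP to ωB97M-V/def2-TZVP unchanged and allow 0.6 kcal/mol, which covers eight cases of ten; a barrier by itself moves by 1.2 kcal/mol in the median, at least twice as far as a gap (0.3 kcal/mol); the 0.6 kcal/mol comes from the spread of the gaps' moves and says nothing of the error of either level. For this pair the gap's move is 0.0 kcal/mol: within the 0.6 kcal/mol that covers eight cases of ten; the order of the two holds, with the methylthio member the lower at M06-2X/def2-TZVP as at ωB97M-V/def2-TZVP.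

How often such an estimate holds was counted on some computed cases of the class; for further cases it may hold less often.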